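Start with the drawing: `O=C1CC[N+:9](=[CH2:1])[N-:4]1.C[N:5]=[CH2:8]>>C[N:5]1[N:4]2C(=O)CC[N:9]2[CH2:1][CH2:8]1`. Partner A is `[CH2:1]=[N+:9]1CCC(=O)[N-:4]1`, which bears C1, N4 and N9, and partner B is `[CH2:8]=[N:5]C`, which bears N5 and C8. In partner A, N4 sits in a five-membered ring right next to the carbonyl group and carries the negative charge, while its ring neighbour N9 carries the positive charge and holds C1, a methylene end, by a double bond. Partner B has a methyl group on N5, and C8 is a methylene end. The step drawn here, read from left to right, is a 1,3-dipolar cycloaddition of an azomethine imine to an imine. This way round is computed here as a rival to the other one; whether partners of these two kinds take it in an experiment is not said here.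

Two bonds form, C1-C8 and N4-N5. C1-N9 drops to a single bond, and C8-N5 drops to a single bond. The product, `CN1CCN2CCC(=O)N12`, is two five-membered rings that share one bond. Do the two new bonds form in one go, or one after the other? Along the path the bonds change in one stage.

How far apart are the reacting ends at the saddle point? The optimised structure has 1.88 Å for C1-C8 and 2.45 Å for N4-N5 at the transition state. For scale, the finished bonds show a C1-C8 distance of 1.54 Å at the product end of the path and an N4-N5 distance of 1.41 Å. The charges are IAO charges and the bond orders are of Wiberg's kind, in the IAO basis, at B3LYP-D3(BJ)/def2-SVP. Which new bond has come further? The structure has C1-C8 with a bond order of 0.57 at the transition state and N4-N5 with a bond order of 0.25. C1-C8 has made 57% of its change in bond order, and N4-N5 has made 25% of its change in bond order. Along the path C1-C8 changes before N4-N5. This is a central transition state. The saddle point has a single imaginary frequency of 434i cm-1, and of the stretching of the two forming bonds in the imaginary mode, C1-C8 makes up 87%.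

Which partner hands charge to the other? Partner A has given up 0.08 e of charge at the transition state, and partner B has taken up 0.08 e of charge at the transition state.

Now for the climb. Barriers are counted from the separated molecules; unless something else is named they are given in electronic energy, in the gas phase, at ωB97M-V/def2-TZVP//B3LYP-D3(BJ)/def2-SVP. The path computed for this step runs through the endo saddle point, though the exo one is lower in energy. Across the methods tried, the barrier in electronic energy above the separated molecules in the gas phase, always with the saddle point and the minima on both sides as optimised at B3LYP-D3(BJ)/def2-SVP, comes to 15.1 kcal/mol at B3LYP-D3(BJ)/def2-SVP, 17.8 kcal/mol at M06-2X/6-31G(d), 19.6 kcal/mol at ωB97X-D/6-311+G(d,p), 21.5 kcal/mol at ωB97X-D/def2-TZVP and 22.0 kcal/mol at ωB97M-V/def2-TZVP. What does it cost to bend each partner into shape, and what comes back once they interact? The 16.8 kcal/mol of electronic energy to distort partner A, the 14.9 kcal/mol of electronic energy to distort partner B and the electronic interaction energy of -16.6 kcal/mol between them add up to the barrier of 15.1 kcal/mol in electronic energy above the separated molecules at B3LYP-D3(BJ)/def2-SVP in the gas phase. The remaining question is where the step ends, and the calculation has a reaction energy in electronic energy between the separate, relaxed molecules of the two sides at ωB97M-V/def2-TZVP//B3LYP-D3(BJ)/def2-SVP in the gas phase that comes to -19.1 kcal/mol.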